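`CS[C:7](=[S:3])[O:4][CH2:5][CH2:6]CC#N>>CS[C:7]([SH:3])=[O:4].N#CC[CH:6]=[CH2:5]`

`CNC(=O)[CH2:6][CH2:5][O:4][C:7](SC)=[S:3]>>CNC(=O)[CH:6]=[CH2:5].CS[C:7](=[O:4])[SH:3]`

As drawn, from left to right, either reaction is a Chugaev elimination.

The working end stays the same in the cyanomethyl member and the methylcarbamoyl member: a methyl xanthate, in which C7 carries a methylthio group, the thiocarbonyl sulfur S3 and the oxygen O4. O4 is tied to the methylene carbon C5, and C5 is bonded to C6, which carries the hydrogen H6. In both reactions H6-S3 forms, H6-C6 breaks and C5-O4 breaks. The reacting atoms S3, C7, O4, C5, C6 and H6 form a ring of six atoms at the transition state. C6-C5 rises to a double bond, O4-C7 rises to a double bond, and C7-S3 drops to a single bond. The one group that is changed sits on C6, an atom that loses a bond in the reaction. In the cyanomethyl member that group is a methylene carrying a cyano group. In the methylcarbamoyl member it is an amide carbonyl bonded directly to C6, with a methyl group on the amide nitrogen. One product is common to both: a methyl dithiocarbonate with the former H6 on S3 and O4 as its carbonyl oxygen. The other is an alkene: allyl cyanide from the cyanomethyl member, the methyl amide of acrylic acid from the methylcarbamoyl member.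

Each structure is optimised at B3LYP-D3(BJ)/def2-SVP, and the harmonic frequencies are computed on it at the same level; every barrier below is computed at B3LYP-D3(BJ)/def2-SVP in the gas phase; the zero of both barriers is the reactant at its lowest located minimum; no lower barrier is named where the two lie within 1.0 kcal/mol; for the free energies every molecule counts as an ideal gas at 1 atm and 298.15 K. The cyanomethyl member's barrier stands at 41.0 kcal/mol and the methylcarbamoyl member's at 38.2 kcal/mol in electronic energy; the methylcarbamoyl member's is the lower by 2.8 kcal/mol. In free energy the barrier is 35.1 kcal/mol for the cyanomethyl member and 31.6 kcal/mol for the methylcarbamoyl member; the methylcarbamoyl member's is the lower by 3.5 kcal/mol. With the change of the kind of energy the cyanomethyl member's barrier moves by -5.9 kcal/mol and the methylcarbamoyl member's by -6.6 kcal/mol; the methylcarbamoyl member's barrier less the cyanomethyl member's makes a gap of -2.8 kcal/mol before the change and of -3.5 kcal/mol after, a move of 0.7 kcal/mol. Taking the counted pairs of the class together, 75 pairs of 92 reactions, the same change of the kind of energy moves a barrier by 5.2 kcal/mol in the median and a pair's gap by 0.6 kcal/mol, sizes without sign; eight of ten gaps move by 1.2 kcal/mol or less; where the gap is called in electronic energy, in 56 pairs, the order holds in free energy in 46, turns in none and is too close to call in 10; this pair is among those counted. When a further pair of the class is taken up, take the gap in electronic energy as the estimate of the gap in free energy, usually to within 1.2 kcal/mol; a single barrier is another matter: its median move, 5.2 kcal/mol, is at least twice the gap's, 0.6 kcal/mol; none of these numbers says how accurate the harmonic treatment is. For this pair the gap's move is 0.7 kcal/mol: within the 1.2 kcal/mol of eight in ten; the methylcarbamoyl member has the lower barrier in electronic energy and in free energy alike: the order holds.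

How often such an estimate holds was counted on some computed cases of the class; for further cases it may hold less often.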